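Read the two partners as drawn. `[N-:5]=[N+:8]=[O:9]` is a chain of three atoms, terminal nitrogen N5, central N8 and oxygen O9. The alkene `[CH2:7]=[C:3](CC)C(=O)OC` carries an ethyl group and a methyl ester group on C3, while C7 is a plain methylene end. In the product `CC[C@:3]1(C(=O)OC)[CH2:7][O:9][N:8]=[N:5]1` two new bonds, N5-C3 and O9-C7, close a ring of five atoms, and C3 becomes a carbon with four non-hydrogen neighbours.

How hard should this be? The forecaster reasoned that the three-atom partner is a strongly bonded, nearly inert linear unit whose bending would cost much distortion energy. It reasoned that the ester group would help only weakly. For the reaction energy the forecaster argued that two sigma bonds replace two pi bonds, but that the three-atom partner would give up an unusually strong pi system and that the ester would lose its conjugation. A release of energy below that of common dipoles was therefore expected.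

A word on conventions comes next: unless something else is named, an energy here is an electronic energy at ωB97M-V/def2-TZVP on geometries from B3LYP-D3(BJ)/def2-SVP in the gas phase, and a barrier is counted from the separated molecules. At the saddle point, where the reacting atoms form a ring of five, the calculation finds a barrier of 28.3 kcal/mol in electronic energy above the separated molecules at ωB97M-V/def2-TZVP//B3LYP-D3(BJ)/def2-SVP in the gas phase. On the height of that climb, the blind forecast of 27.0 kcal/mol for the barrier in electronic energy above the separated molecules at ωB97M-V/def2-TZVP//B3LYP-D3(BJ)/def2-SVP in the gas phase lies 1.3 kcal/mol under the calculated value and counts as a hit. The ring product lies at a -8.8 kcal/mol reaction energy in electronic energy between the separate, relaxed molecules of the two sides at ωB97M-V/def2-TZVP//B3LYP-D3(BJ)/def2-SVP in the gas phase. The blind forecast of -15.0 kcal/mol for the reaction energy in electronic energy between the separate, relaxed molecules of the two sides at ωB97M-V/def2-TZVP//B3LYP-D3(BJ)/def2-SVP in the gas phase lies 6.2 kcal/mol under the calculated value.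

What does the kind of energy change? With vibrations included, going from electronic energy to electronic energy with zero-point energy at B3LYP-D3(BJ)/def2-SVP in the gas phase moves the barrier, counted from the separated molecules, by 0.9 kcal/mol, which counts as about the same. One step further, going from electronic energy to enthalpy at B3LYP-D3(BJ)/def2-SVP in the gas phase moves the barrier, counted from the separated molecules, by 0.1 kcal/mol, which counts as about the same. The free energy is another matter: the same saddle point has a barrier of 40.5 kcal/mol in free energy (harmonic, 1 atm) above the separated molecules at ωB97M-V/def2-TZVP//B3LYP-D3(BJ)/def2-SVP in the gas phase.

Does the handling of soft vibrations matter? After Grimme, the entropy of each vibration is placed between that of a harmonic oscillator and that of a free rotor, closer to the rotor the softer the vibration is, while zero-point energy and enthalpy stay harmonic. Treated this way, the step shows a barrier of 40.6 kcal/mol in free energy (low modes after Grimme, 1 atm) above the separated molecules at ωB97M-V/def2-TZVP//B3LYP-D3(BJ)/def2-SVP in the gas phase. Changing the standard state as well leads to a barrier of 38.7 kcal/mol in free energy (low modes after Grimme, 1 M) above the separated molecules at ωB97M-V/def2-TZVP//B3LYP-D3(BJ)/def2-SVP in the gas phase.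

From where is the count taken? The two partners can meet in a complex, and from that zero the optimised structures yield a barrier of 31.2 kcal/mol in electronic energy above the complex of the two partners at ωB97M-V/def2-TZVP//B3LYP-D3(BJ)/def2-SVP in the gas phase. In free energy the same zero leaves a barrier of 34.0 kcal/mol in free energy (low modes after Grimme, 1 atm) above the complex of the two partners at ωB97M-V/def2-TZVP//B3LYP-D3(BJ)/def2-SVP in the gas phase.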